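Two bonds change in `C[C@@](c1c2c([n:8]cn1)c(C)ccc2)(O)c1ccc(OC)cc1.C=C[CH2:6][Br:1]>>c1cc2c([n+:8]([CH2:6]C=C)cnc2[C@@](c2ccc(cc2)OC)(O)C)c(C)c1.[Br-:1]`: N8-C6 forms and C6-Br1 breaks. N8 is a ring nitrogen of the substrate, neutral as drawn. C6 is the methylene carbon of the allyl bromide, bonded to Br1. In the products, N8 carries a formal positive charge and Br1 stands alone as bromide. The tertiary carbon with its hydroxyl group keeps all its bonds.

The change drawn is an SN2 attack on an alkyl halide by the ring nitrogen of a pyridine-type ring.

I have three questions. How high is the saddle point? Does that height stay put when I change the kind of energy? Does it stay put when I change the zero of the count?

I need a number now. My convention: numbers mean gas-phase electronic energy, counted from the separate molecules, except where stated. OrbMol v2 (a neural network potential) yielded both energies and geometries. For this step I write down a barrier that comes to 32.9 kcal/mol above the separated molecules, in electronic energy. The barrier belongs to one initial conformer.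

That is one number for one saddle point. I keep the saddle point and change the kind of energy. The next kind I have is free energy, with its low modes treated after Grimme. In that treatment, each vibration's entropy lies between that of a harmonic oscillator and that of a free rotor, and the softer the vibration, the closer to the rotor, while zero-point energy and enthalpy stay harmonic. The barrier measured from the separated molecules grows by 14.9 kcal/mol once free energy (298 K, 1 atm, low modes after Grimme) replaces electronic energy. In free energy I now have a barrier that comes to 47.8 kcal/mol above the isolated molecules, in free energy.

Now the last question. I have two zeros: the two molecules apart, and the two partners held together as one minimum. How far apart do those zeros lie? Counting from the complex of both partners instead of the separated molecules puts 8.2 kcal/mol on the electronic barrier. In electronic energy I write a barrier that comes to 41.1 kcal/mol above the complex of the two partners, in electronic energy. In free energy I write a barrier that comes to 42.6 kcal/mol above the complex of the two partners, in free energy. The potential imitates ωB97M-V in def2-TZVPD.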